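Study notes, one step to keep straight: `CC/[N:1]=[CH:4]/[O:6][c:5]1ccccc1>>CC[N:1]([CH:4]=[O:6])[c:5]1ccccc1`.

The forecaster thought of a phenyl group hopping from oxygen to nitrogen inside one molecule.

Before going on, here is what the drawing itself says. On the left the ring is attached through C5 to O6, O6 is attached to C4, and C4 is double-bonded to N1, which carries the ethyl group. On the right the ring sits on N1 through C5, N1 still carries the ethyl group and C4, and C4 is double-bonded to O6. So C5-O6 breaks and C5-N1 forms, while C4-N1 drops to a single bond and O6-C4 rises to a double bond. The ethyl group takes no part in the drawn bond changes.

As drawn, from left to right, this step is a Chapman rearrangement.

The forecaster reasoned that the lone pair on N1 would attack the ring carbon C5 as C5-O6 loosened. It pictured C5 taking on partly tetrahedral character, with N1, C4, O6 and C5 held in a tight arrangement. It thought negative charge would go into the ring and onto the departing O6. It thought positive charge would develop on N1. The forecaster argued that a ring without withdrawing substituents would stabilise that charge poorly. It also argued that N1 and O6 would have to sit on the same face of C5, with a tight angle at C4. The forecaster concluded that the barrier should be high on both counts. It guessed a figure for it in free energy.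

For the saddle point the forecaster reasoned that the two bonds to the migrating carbon would both be long and of comparable length. It judged that the amide product should be the more stable end of the step. The forecaster inferred that C5-N1 would then be slightly longer than C5-O6, and it guessed a length for each. The forecaster concluded that the transition state should be central, midway between the two ends.

Now the calculation, starting from the saddle point itself, which comes with a single imaginary frequency of 633i cm-1. The path has a single stage.

Breaking bond next. Its reference is C5-O6 measuring 1.38 Å at the reactant end of the path. The optimised structure has C5-O6 measuring 1.78 Å at the transition state; the forecast of 1.95 Å for C5-O6 came out 0.17 Å too long.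

Same question for the new bond, where the reference is C5-N1 measuring 1.42 Å at the product end of the path. In the same optimised structure we find C5-N1 measuring 1.90 Å at the transition state, and the forecast of 2.05 Å for C5-N1 came out 0.15 Å too long, which counts as a hit.

Next question, with one convention up front: by bond order is meant the Wiberg bond order in the IAO basis, by charge the IAO charge, at B3LYP-D3(BJ)/def2-SVP. The two bonds on the migrating carbon stand at a C5-N1 bond order of 0.48 at the transition state and a C5-O6 bond order of 0.52. The other pair, both on C4, shows an O6-C4 bond order of 1.32 and a C4-N1 bond order of 1.60. Counted against the two ends of the path, C5-N1 has covered 45% of the way to its product bond order, and C5-O6 has covered 48% of the way to its product bond order. The two forming and breaking bonds have made 47% of their change in bond order on average. The companion number for these two bonds is a synchronicity of 0.97 at the transition state. On the look of the transition state, the blind forecast that the transition state would be central holds: the transition state is central. At the transition state, C5-O6 and C5-N1 are about equally far along.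

That leaves the energies. Unless something else is named, an energy here is a free energy (harmonic, 1 atm) at ωB97M-V/def2-TZVP on geometries from B3LYP-D3(BJ)/def2-SVP in the gas phase, and a barrier is counted from the minimum at the reactant end of the path. For the step as drawn, the calculation arrives at a reaction energy in free energy (harmonic, 1 atm) between the minima at the two ends of the path at ωB97M-V/def2-TZVP//B3LYP-D3(BJ)/def2-SVP in the gas phase that comes to -16.9 kcal/mol. The climb to the saddle point comes out as a 43.4 kcal/mol barrier in free energy (harmonic, 1 atm) above the minimum at the reactant end of the path at ωB97M-V/def2-TZVP//B3LYP-D3(BJ)/def2-SVP in the gas phase. The blind forecast of 41.0 kcal/mol for the barrier in free energy (harmonic, 1 atm) above the minimum at the reactant end of the path at ωB97M-V/def2-TZVP//B3LYP-D3(BJ)/def2-SVP in the gas phase came out 2.4 kcal/mol too low.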